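`FC(F)[C:3]#[N+:2][S-:7].CC[C:6](C1CC1)=[O:5]`

Notes for later, straight off the drawing. A difluoromethyl group sits on C3 of the nitrile sulfide `FC(F)[C:3]#[N+:2][S-:7]`, and C6, the carbonyl carbon of the ketone `CC[C:6](C1CC1)=[O:5]`, carries an ethyl group and a cyclopropyl group. The product side is the single molecule `CC[C@:6]1(C2CC2)[S:7][N:2]=[C:3](C(F)F)[O:5]1`. As drawn, from left to right, this step is a 1,3-dipolar cycloaddition of a nitrile sulfide to a carbonyl group.

On the left, the chain runs C3, N2, S7, with a triple bond between C3 and N2, a formal plus charge on N2 and a formal minus charge on S7. In the ketone, O5 is doubly bonded to C6 and has no other partner. On the right, both formal charges are gone and a five-membered ring stands, made of C6, S7, N2, C3 and O5. Two bonds are new: C3-O5 forms, joining the nitrile carbon to the carbonyl oxygen, and S7-C6 forms, joining the sulfur end to the carbonyl carbon. No drawn connection is lost outright. O5-C6 drops to a single bond, and C3-N2 is drawn double on the product side. In the product C6 is a stereocentre, drawn with one defined configuration: its four partners are O5, S7, the ethyl group and the cyclopropyl group.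

Electronic energies in the gas phase are used throughout; a reaction energy is the difference between the separate, relaxed molecules of the two sides; one set of geometries, optimised at B3LYP-D3(BJ)/def2-SVP, serves both levels. The reaction energy of this step is -34.5 kcal/mol at B3LYP-D3(BJ)/def2-SVP, -31.0 kcal/mol at B3LYP-D3(BJ)/def2-TZVP: a shift of +3.5 kcal/mol. Over 63 counted steps of this class, the shift has a median of +2.9 kcal/mol, eight of ten from +2.2 kcal/mol to +3.5 kcal/mol; this step is among those counted and lies at the upper end of that span. As to a further step of the class, the reaction energy at B3LYP-D3(BJ)/def2-TZVP is estimated as the one at B3LYP-D3(BJ)/def2-SVP plus 2.9 kcal/mol, with a margin of 0.7 kcal/mol, that span's farthest reach from its median; it is the shift's spread that the margin measures: how near either level comes to the true value is another matter. This step by the rule: -34.5 kcal/mol plus 2.9 kcal/mol comes to -31.6 kcal/mol; the calculation at B3LYP-D3(BJ)/def2-TZVP has -31.0 kcal/mol, a gap of 0.6 kcal/mol, inside the margin. On the same geometries the more reliable ωB97M-V/def2-TZVP gives this step a reaction energy of -42.6 kcal/mol.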